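The bonds to be made and broken are read from the drawn step `CC(=O)[C:7](C)(C)[C:5]([N-:3][O:1][C:4](C)=O)=[O:9]>>C[C:4](=O)[O-:1].CC(=O)[C:7](C)(C)[N:3]=[C:5]=[O:9]`: C7-N3 forms, C7-C5 breaks and N3-O1 breaks. In the reactant the negative charge stands on N3, which is bonded to the carbonyl carbon C5 and to O1, and O1 in turn carries the acyl carbon C4. C7 is a quaternary carbon: it holds two methyl groups, an acetyl group and C5. In the products C7 is bonded to N3, and C5 stands between N3 and O9 with a double bond to each, while O1 has left with C4 as the anion. C5-N3 rises to a double bond. As drawn, from left to right, this step is a Lossen rearrangement of an O-acyl hydroxamate anion to an isocyanate and a carboxylate ion.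

Two questions are open once the structures are on the page. How high is the saddle point that separates these structures? And when one figure is quoted as the barrier of this step, which figure is it, given that one saddle point can be quoted in several kinds of energy and from more than one zero?

A convention has to come before any figure: energies are given in electronic energy at ωB97M-V/def2-TZVP//B3LYP-D3(BJ)/ma-def2-SVP (with p functions on hydrogen) in a conductor-like polarizable continuum model of water and a barrier is counted from the reactant at its lowest located minimum, unless something else is named; the geometries were optimised in that medium too. Under that convention, the calculation gives a 30.8 kcal/mol barrier at ωB97M-V/def2-TZVP//B3LYP-D3(BJ)/ma-def2-SVP (with p functions on hydrogen) in a conductor-like polarizable continuum model of water, in electronic energy, above the reactant at its lowest located minimum. This is the bare electronic figure, and each further kind of energy starts from the same saddle point. Zero-point energy is the vibrational energy that a molecule retains even in its lowest vibrational state. With this term included, the step carries a 27.8 kcal/mol barrier at ωB97M-V/def2-TZVP//B3LYP-D3(BJ)/ma-def2-SVP (with p functions on hydrogen) in a conductor-like polarizable continuum model of water, in electronic energy with zero-point energy, above the reactant at its lowest located minimum. Enthalpy is the next kind along, and there the step has a 28.5 kcal/mol barrier at ωB97M-V/def2-TZVP//B3LYP-D3(BJ)/ma-def2-SVP (with p functions on hydrogen) in a conductor-like polarizable continuum model of water, in enthalpy, above the reactant at its lowest located minimum. Free energy comes next, with every vibration treated as harmonic, and the step shows a 25.7 kcal/mol barrier at ωB97M-V/def2-TZVP//B3LYP-D3(BJ)/ma-def2-SVP (with p functions on hydrogen) in a conductor-like polarizable continuum model of water, in free energy (harmonic, 1 atm), above the reactant at its lowest located minimum. Seen as a shift, going from electronic energy to free energy (harmonic, 1 atm) at B3LYP-D3(BJ)/ma-def2-SVP (with p functions on hydrogen) in a conductor-like polarizable continuum model of water lowers the barrier, counted from the reactant at its lowest located minimum, by 5.1 kcal/mol. With the low modes treated apart, the calculation reports a 26.6 kcal/mol barrier at ωB97M-V/def2-TZVP//B3LYP-D3(BJ)/ma-def2-SVP (with p functions on hydrogen) in a conductor-like polarizable continuum model of water, in free energy (low modes after Grimme, 1 atm), above the reactant at its lowest located minimum. Then comes the standard state. Moving the harmonic treatment to the other standard state, the step has a 25.7 kcal/mol barrier at ωB97M-V/def2-TZVP//B3LYP-D3(BJ)/ma-def2-SVP (with p functions on hydrogen) in a conductor-like polarizable continuum model of water, in free energy (harmonic, 1 M), above the reactant at its lowest located minimum, and the low-mode treatment at that standard state brings a 26.6 kcal/mol barrier at ωB97M-V/def2-TZVP//B3LYP-D3(BJ)/ma-def2-SVP (with p functions on hydrogen) in a conductor-like polarizable continuum model of water, in free energy (low modes after Grimme, 1 M), above the reactant at its lowest located minimum.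

Last comes the starting point of the count. This reaction has one reactant and no partner, so no complex of two molecules enters the question. The path has a minimum of its own at its reactant end, and that minimum is a zero in its own right. The climb from there comes out as a 30.8 kcal/mol barrier at ωB97M-V/def2-TZVP//B3LYP-D3(BJ)/ma-def2-SVP (with p functions on hydrogen) in a conductor-like polarizable continuum model of water, in electronic energy, above the minimum at the reactant end of the path.

What remains is where the step leads: to the carboxylate ion `CC(=O)[O-]` and the isocyanate `CC(=O)C(C)(C)N=C=O`. The step has a -35.0 kcal/mol reaction energy at B3LYP-D3(BJ)/ma-def2-SVP (with p functions on hydrogen) in a conductor-like polarizable continuum model of water, in electronic energy, between the minima at the two ends of the path. The path ends with a -30.4 kcal/mol reaction energy at ωB97M-V/def2-TZVP//B3LYP-D3(BJ)/ma-def2-SVP (with p functions on hydrogen) in a conductor-like polarizable continuum model of water, in electronic energy, between the minima at the two ends of the path.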